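Student: In `CC(O)CN(C)C=O`, how do two hydrogens get from the alcohol end of the molecule to the formyl group, and what does that cost?

Tutor: Start with the bonds, read off the labelled reaction `C[N:4](C[CH:1](C)[OH:8])[CH:3]=[O:2]>>C[N:4](C[C:1](C)=[O:8])[CH2:3][OH:2]`. C3-H1 forms and O2-H8 forms. C1-H1 breaks and O8-H8 breaks. H1 is the hydrogen on the carbinol carbon C1, and it ends on the formyl carbon C3. H8 is the hydroxyl hydrogen on O8, and it ends on the formyl oxygen O2. With both hydrogens gone, C1-O8 rises to a double bond, which gives the ketone in `C[C:1](=[O:8])C[N:4](C)[CH2:3][OH:2]`. With both hydrogens arrived, C3-O2 drops to a single bond, and C3 now carries a hydroxyl group next to N4. The molecule transfers a pair of hydrogens within itself: the alcohol is oxidised, the formyl group is reduced.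

Now count the atoms that take part. C1, H1, C3, O2, H8 and O8 close a ring of six at the transition state. N4 is bonded to C3 and stands outside that ring.

The drawing leaves several things open. Is there one stage or are there several? Where on the path does the transition state lie? How do the two bonds to each hydrogen stand against one another there? And how high is the barrier?

Two conventions before any number. For energies, the level is B3LYP-D3(BJ)/def2-SVP in the gas phase and the energies are given in electronic energy, unless something else is named; a barrier is counted from the minimum at the reactant end of the path. For the bonds, charges are IAO charges and bond orders are Wiberg bond orders in the IAO basis.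

On the first question, the path runs in one stage.

Now walk along it from the reactant end, and keep your eye on the four bonds to H1 and H8. Look at how long the bonds to C1 and O8 are, and at the distances that separate each hydrogen from its new partner. 4% into the stretch of the path in which the bonds change, the electronic energy at B3LYP-D3(BJ)/def2-SVP in the gas phase stands at 30.0 kcal/mol above the minimum at the reactant end of the path; C3-H1 is 1.91 Å long (bond order 0.04), O2-H8 is 1.55 Å long (0.14), C1-H1 is 1.10 Å long (0.88), O8-H8 is 1.00 Å long (0.73).

Next, go on to a point just beyond the top of the path and read the same four bonds again, hydrogen by hydrogen, beginning with H1 between its two carbons and then H8 between its two oxygens. 52% into that stretch the energy stands at 56.4 kcal/mol; C3-H1 is 1.34 Å long (bond order 0.57), O2-H8 is 1.05 Å long (0.61), C1-H1 is 1.52 Å long (0.32), O8-H8 is 1.39 Å long (0.25).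

Where between these two points is the top? In the calculation, the transition state comes at 45% of the stretch of the path in which the bonds change. A second way to place it looks at the bonds themselves: judged by how far the bond changes have come, the transition state is central.

Then take each hydrogen by itself at the saddle point. For H1, at the transition state, C1-H1 and C3-H1 are about equally far along. For H8, O8-H8 and O2-H8 are about equally far along at the transition state.

That leaves the height. The path itself has a barrier in electronic energy above the minimum at the reactant end of the path at B3LYP-D3(BJ)/def2-SVP in the gas phase that comes to 58.4 kcal/mol. A single-point energy on the same geometries yields a barrier in electronic energy above the minimum at the reactant end of the path at ωB97M-V/def2-TZVP//B3LYP-D3(BJ)/def2-SVP in the gas phase that comes to 60.7 kcal/mol.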